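Look at what sits on the reacting atoms in the drawing: `CO/[CH:5]=[CH:9]/[CH:1]=[CH:6]/C.c1coc([CH:7]=[O:3])n1>>CO[C@@H:5]1[CH:9]=[CH:1][C@H:6](C)[O:3][C@H:7]1c1ncco1`. The diene `C/[CH:6]=[CH:1]/[CH:9]=[CH:5]/OC` has a methoxy group on its end carbon C5 and a methyl group on its other end carbon, C6. The aldehyde `[O:3]=[CH:7]c1ncco1` has an oxazole ring on its carbonyl carbon C7, and its carbonyl oxygen is O3. C5-C7 forms and C6-O3 forms, closing a six-membered ring. In that ring C9-C1 rises to a double bond, while C5-C9, C1-C6 and C7-O3 each drop to a single bond. The second member is `C/[CH:6]=[CH:1]/[CH:9]=[CH:5]/Cl.c1coc([CH:7]=[O:3])n1>>C[C@H:6]1[CH:1]=[CH:9][C@@H:5](Cl)[C@H:7](c2ncco2)[O:3]1`, the same reaction with a chlorine on C5 in place of the methoxy group. The change sits directly on an atom that gains a bond, and nothing else in the two partners differs.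

The forecaster reasoned that the oxazole ring would leave the aldehyde short of electrons and that the diene would supply them. It reasoned that the barrier would depend mostly on how well the diene could donate. The forecaster judged that a methoxy group on C5 would be a strong donor and would ease formation of C5-C7, but the second point is probably mistaken, since such a donor makes C6, not C5, the nucleophilic end of the diene. It expected a chlorine in the same place to do little for the donation or even to weaken it slightly. The forecaster expected the methoxy member to have the lower barrier and guessed a size for the gap.

Unless something else is named, barriers are counted from the separated molecules and given in electronic energy, in the gas phase, at ωB97M-V/def2-TZVP//B3LYP-D3(BJ)/def2-SVP. The blind forecast that the methoxy member would have the lower barrier does not hold: the barrier in electronic energy above the separated molecules at ωB97M-V/def2-TZVP//B3LYP-D3(BJ)/def2-SVP in the gas phase for the methoxy member, 23.8 kcal/mol, is higher than that for the chloro member, 21.5 kcal/mol. On the size of the gap, the blind forecast of 3.0 kcal/mol for the gap by which the methoxy member would lie below the other, both barriers taken in electronic energy above the separated molecules at ωB97M-V/def2-TZVP//B3LYP-D3(BJ)/def2-SVP in the gas phase, came out 5.3 kcal/mol too large. In the calculation, the barrier in electronic energy above the separated molecules at ωB97M-V/def2-TZVP//B3LYP-D3(BJ)/def2-SVP in the gas phase of the methoxy member lies 2.3 kcal/mol above that of the chloro member.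

Now the transition states. Both are exo, and in each the reacting atoms form a ring of six atoms. By bond order is meant the Wiberg bond order in the IAO basis, by charge the IAO charge, at B3LYP-D3(BJ)/def2-SVP. The transition state is central in both members, and the two members are about the same in the mean share of their change in bond order that the two forming bonds have made, the charge on C6 and the synchronicity, all at the transition state. C6-O3 and C5-C7 are about equally far along at the transition state of the chloro member.

The changed group stands on C5. That carbon is one end of the forming C5-C7 bond, and the charges there come next. The charge on C5 at the transition state of the chloro member, -0.17 e, is more negative than that at the transition state of the methoxy member, 0.06 e. At C7, the other end of that bond, the charge on C7 at the transition state of the chloro member, 0.12 e, is more positive than that at the transition state of the methoxy member, 0.09 e. At the oxygen end of C6-O3, the charge on O3 at the transition state of the methoxy member, -0.43 e, is more negative than that at the transition state of the chloro member, -0.40 e.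

The step ends in the ring as drawn, and the reaction energy in electronic energy between the separate, relaxed molecules of the two sides at ωB97M-V/def2-TZVP//B3LYP-D3(BJ)/def2-SVP in the gas phase for the methoxy member, -23.8 kcal/mol, is higher than that for the chloro member, -28.8 kcal/mol. A second pair of barriers closes the comparison: the barrier in electronic energy above the separated molecules at B3LYP-D3(BJ)/def2-SVP in the gas phase for the chloro member, 16.0 kcal/mol, is lower than that for the methoxy member, 18.9 kcal/mol.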